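`C[Si](C)(C)/[CH:8]=[CH:7]/[CH:2]=[CH2:3].N#C[C:5]#[CH:9]`

One position varies: the group on C8. Four groups get tried there, trimethylsilyl, 2-thienyl, dimethoxyboryl and tert-butyl, and the rest of the reaction stays put. Take the trimethylsilyl member as the model, drawn with labels on the reacting atoms: `C[Si](C)(C)/[CH:8]=[CH:7]/[CH:2]=[CH2:3].N#C[C:5]#[CH:9]>>C[Si](C)(C)[C@H:8]1[CH:7]=[CH:2][CH2:3][C:5](C#N)=[CH:9]1`.

Read it from the left. The diene `C[Si](C)(C)/[CH:8]=[CH:7]/[CH:2]=[CH2:3]` runs from C8 through C7 and C2 to C3, with double bonds between C8 and C7 and between C2 and C3. The other reactant, `N#C[C:5]#[CH:9]`, is the same in all four members: an alkyne with C5 and C9 joined by the triple bond, the cyano group on C5 and a hydrogen on C9. Two bonds form, C3-C5 and C8-C9, and the reacting atoms make a ring of six atoms at the transition state: C3, C2, C7, C8, C9 and C5. No atom leaves. The product `C[Si](C)(C)[C@H:8]1[CH:7]=[CH:2][CH2:3][C:5](C#N)=[CH:9]1` is a six-membered carbon ring. C2-C7 rises to a double bond, while C3-C2 and C7-C8 each drop to a single bond. C5-C9, triple in the reactant, is drawn double in the ring.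

Now what differs. The group hangs directly on C8, one of the two diene ends that takes a new bond, and C3 at the other end carries only hydrogens. The atom joining the group to C8 changes from member to member. In trimethylsilyl it is silicon, with three methyl groups on it. In dimethoxyboryl, `C=C/C=C/B(OC)OC`, it is boron, with two methoxy oxygens on it. In the remaining two it is carbon, though the two carbons are unlike as drawn: in tert-butyl, `C=C/C=C/C(C)(C)C`, a carbon with three methyl groups, and in 2-thienyl, `C=C/C=C/c1cccs1`, a ring carbon next to the sulfur of a five-membered ring. Sorting by the joining atom gives three sets: silicon alone, boron alone, and carbon with tert-butyl and 2-thienyl.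

Two questions stay open. How high is the barrier for each group? And which other quantity moves from member to member along with it?

For the energies, here the level is ωB97M-V/def2-TZVP//B3LYP-D3(BJ)/def2-SVP in the gas phase, energies are told in electronic energy and a barrier is measured from the separated molecules, save where something else is named. The calculation puts the model reaction at a barrier of 19.7 kcal/mol in electronic energy above the separated molecules at ωB97M-V/def2-TZVP//B3LYP-D3(BJ)/def2-SVP in the gas phase for the trimethylsilyl member. Next, the boron group and the sulfur ring side by side: the barrier in electronic energy above the separated molecules at ωB97M-V/def2-TZVP//B3LYP-D3(BJ)/def2-SVP in the gas phase for the dimethoxyboryl member, 19.8 kcal/mol, is higher than that for the 2-thienyl member, 18.7 kcal/mol. The one left over has a barrier of 20.3 kcal/mol in electronic energy above the separated molecules at ωB97M-V/def2-TZVP//B3LYP-D3(BJ)/def2-SVP in the gas phase for the tert-butyl member. The series spans a range of 1.6 kcal/mol between the lowest and the highest value of the barrier in electronic energy above the separated molecules at ωB97M-V/def2-TZVP//B3LYP-D3(BJ)/def2-SVP in the gas phase in the series. Beside it stands a range of 0.9 kcal/mol between the lowest and the highest value of the barrier in electronic energy above the separated molecules at B3LYP-D3(BJ)/def2-SVP in the gas phase in the series.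

The opening quantity to line up beside the barriers is the energy of the whole reaction: in rising order of the reaction energy in electronic energy between the separate, relaxed molecules of the two sides at ωB97M-V/def2-TZVP//B3LYP-D3(BJ)/def2-SVP in the gas phase: the trimethylsilyl member, -69.4 kcal/mol; the tert-butyl member, -66.6 kcal/mol; the dimethoxyboryl member, -65.2 kcal/mol; the 2-thienyl member, -63.4 kcal/mol.

Next, geometry at the saddle point. C3-C5 is the new bond at the end of the diene that carries no group. How long is it there? In rising order of the length of C3-C5 at the transition state: the 2-thienyl member, 2.32 Å; the dimethoxyboryl member, 2.36 Å; the tert-butyl member, 2.44 Å, and the trimethylsilyl member, 2.44 Å, about the same.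

A note on terms, needed for everything from here on: by bond order is meant the Wiberg bond order in the IAO basis, by charge the IAO charge, at B3LYP-D3(BJ)/def2-SVP.

Where does each transition state stand on the way from reactants to product? The transition state is early in all four members. In numbers, on average the two forming bonds stand at 27% of their change in bond order at the transition state of the trimethylsilyl member, and on average the two forming bonds stand at 28% of their change in bond order at the transition state of the tert-butyl member. Beside those, on average the two forming bonds stand at 30% of their change in bond order at the transition state of the dimethoxyboryl member, and on average the two forming bonds stand at 29% of their change in bond order at the transition state of the 2-thienyl member.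

How evenly do the two new bonds grow? In rising order of the synchronicity at the transition state: the tert-butyl member, 0.79, and the trimethylsilyl member, 0.80, about the same; the dimethoxyboryl member, 0.86; the 2-thienyl member, 0.92.

The last thing to look at is the atom that carries the group. C8 is where the four groups touch the reacting ring directly, and its charge can be set side by side across the members: in rising order of the charge on C8 at the transition state: the trimethylsilyl member, -0.38 e; the dimethoxyboryl member, -0.26 e; the 2-thienyl member, -0.11 e, and the tert-butyl member, -0.09 e, about the same.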